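`O=S(=O)(c1ccccc1)[N:6]=[N+:2]=[N-:5].C/[CH:4]=[CH:3]\[N+](=O)[O-]>>C[C@@H:4]1[N:6](S(=O)(=O)c2ccccc2)[N:2]=[N:5][C@@H:3]1[N+](=O)[O-]`

`O=S(=O)(c1ccccc1)[N:6]=[N+:2]=[N-:5].C/[CH:4]=[CH:3]\CC#N>>C[C@H:4]1[N:6](S(=O)(=O)c2ccccc2)[N:2]=[N:5][C@H:3]1CC#N`

The pair shown is made of two reactions of a single class: from left to right as drawn, a 1,3-dipolar cycloaddition of an azide to an alkene each time.

One group separates the two structures: a nitro group in the nitro member, a cyanomethyl group in the cyanomethyl member. On the left-hand side of each reaction stand two separate molecules. One of them is the same in both members: benzenesulfonyl azide, a chain of three nitrogens in which N6 carries the sulfonyl sulfur, N2 is the central atom with a formal positive charge, and N5 is the terminal atom with a formal negative charge. The other is an alkene with a C4-C3 double bond and a methyl group on C4. On the right-hand side of each reaction stands one molecule, built on a five-membered ring of the atoms C4, N6, N2, N5 and C3. Two bonds are new there: N6-C4 and N5-C3. No bond is lost outright. C4-C3 drops to a single bond, N6-N2 drops to a single bond, and the formal charges on N2 and N5 are gone. The changed group stands on C3, an atom whose bonds change, on both sides of the reaction. In the nitro member, the nitrogen of the group is bonded directly to C3. In the cyanomethyl member, the methylene carbon is bonded to C3, and the cyano group stands on that methylene carbon, one atom removed from C3.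

Structures are not part of the comparison: reactants and products are those of B3LYP-D3(BJ)/def2-SVP, and so are the harmonic frequencies; a difference of 1.0 kcal/mol or less is too close to call; above that, the lower reaction energy is the more negative or less positive one; the reaction energies compared come from the single level B3LYP-D3(BJ)/def2-SVP, for the gas phase; both reaction energies are defined alike: the difference between the separate, relaxed molecules of the two sides, with the left-hand side subtracted; in the free energies the temperature is 298.15 K and each molecule is an ideal gas at 1 atm; a product that is one molecule has less free motion than the two reactants had, and only the free energy counts that loss of entropy.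

The nitro member's reaction energy in electronic energy amounts to -24.6 kcal/mol, the cyanomethyl member's to -29.7 kcal/mol: a difference of 5.1 kcal/mol, and the cyanomethyl member lies lower.

The reaction energies in free energy are -6.2 kcal/mol (the nitro member) and -10.5 kcal/mol (the cyanomethyl member); the two differ by 4.3 kcal/mol, with the cyanomethyl member the lower.

The cyanomethyl member's reaction energy less the nitro member's equals the energy of an exchange on paper, in which the cyanomethyl member's reaction runs forwards and the nitro member's backwards.

The step from electronic energy to free energy changes the reaction energy of the nitro member by +18.4 kcal/mol and that of the cyanomethyl member by +19.2 kcal/mol; that takes the difference from -5.1 kcal/mol to -4.3 kcal/mol: a change of 0.8 kcal/mol.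

For this class the count runs over 490 pairs, which draw on 505 reactions: this change of the kind of energy shifts a reaction energy by 17.6 kcal/mol and the difference within a pair by 0.4 kcal/mol, median sizes; in eight pairs out of ten the difference changes by at most 0.7 kcal/mol; 350 pairs can be ranked in electronic energy, and in free energy the ranking is unchanged in 320, reversed in 1 and lost, as too close, in 29; this pair is part of that count.

If the pair is a new one of this class, take the difference in free energy to be its value in electronic energy: within 0.7 kcal/mol of that value eight times out of ten; the ranking is kept in 320 of 350 ranked pairs; single reaction energies are shifted at least twice as much, 17.6 kcal/mol against 0.4 kcal/mol in the median; whether the harmonic treatment is right in itself, these counts do not say.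

Held against that rule, this pair's difference changes by 0.8 kcal/mol, outside the rule's 0.7 kcal/mol; the cyanomethyl member stays the lower member, in electronic energy and in free energy.

How often such an estimate holds was counted on some computed cases of the class; for further cases it may hold less often.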